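How far along its path does the saddle point of this step lie, and where does that place the step among the others of its class?

At the reactant end of the path, before any bond has started to change, stand two molecules, the nitrile sulfide `FC(F)[C:2]#[N+:4][S-:7]` and the nitrile `CCN(C)[C:8]#[N:5]`, and the whole step as drawn is `FC(F)[C:2]#[N+:4][S-:7].CCN(C)[C:8]#[N:5]>>CCN(C)[c:8]1[s:7][n:4][c:2](C(F)F)[n:5]1`. As drawn, from left to right, this step is a 1,3-dipolar cycloaddition of a nitrile sulfide to a nitrile.

The nitrile sulfide is a chain of three reacting atoms, C2, N4 and S7 in that order. C2 is joined to N4 by a triple bond, and a single bond joins N4 to S7. N4 carries the formal positive charge and S7 the formal negative charge. S7 has no other neighbour, so it is the open sulfur end of the chain. C2, at the other end, holds one substituent, the difluoromethyl group, whose carbon carries two fluorine atoms and one hydrogen atom.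

The nitrile has its triple bond between C8 and N5. N5 has no other neighbour. C8 holds one substituent, an amino nitrogen that bears a methyl group and an ethyl group. No hydrogen sits directly on any of the five labelled atoms.

Two bonds form. The new bond C2-N5 joins the carbon end of the chain to the nitrogen of the nitrile. The new bond S7-C8 joins the sulfur end of the chain to the carbon of the nitrile. No bond breaks as drawn. C2-N4 and N5-C8 are triple in the reactants, and each stands in the product as a ring bond, its triple bond given up. The formal charges are gone as well, for the product `CCN(C)c1nc(C(F)F)ns1` is drawn with none.

Its ring is five-membered and holds two carbon atoms, two nitrogen atoms and one sulfur atom. Read round from sulfur, the ring runs S7, N4, C2, N5, C8 and back to S7. C2 now lies between N4 and N5, and C8 between N5 and S7. The difluoromethyl group stays on C2, and the amino nitrogen with its methyl and ethyl groups stays on C8. The new ring thus carries one substituent on each of its two carbon atoms, and its sulfur and nitrogen atoms carry none.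

Energies are electronic, at B3LYP-D3(BJ)/def2-SVP in the gas phase, counted from the complex of the two partners; how far a bond has come means the share made of its change in Wiberg bond order between the path's two ends. The step has a barrier of 12.1 kcal/mol and a reaction energy of -54.1 kcal/mol. The saddle point in numbers: C2-N5 1.90 Å (bond order 0.39) and S7-C8 3.10 Å (bond order 0.13).

21%: so far, on the mean, the two forming bonds have come at the saddle point; over 55 steps of the class, computed alike, the median is 20%, and the middle eight tenths run from 17% to 22%: this step lies at the upper edge of that span, within a point of its end. Cut in two at their median reaction energy, -51.7 kcal/mol, these steps part so: the more downhill half has its saddle points at a median of 18%, the other half at 21%: in this class the bonds have come less far at the saddle points of the more downhill steps; this step is of the more downhill half. Its class beside two others computed alike, in the order of their median reaction energies; each gives that median and the median of how far the bonds have come at the saddle points: this step's own class, 55 steps: -51.7 kcal/mol, 20%; 34 steps of the kind a Diels-Alder reaction of a 2-pyrone with an alkene: -13.6 kcal/mol, 40%; 135 steps of the kind a 1,3-borotropic shift of an allylboron compound: +4.5 kcal/mol, 54%. In this step's class the bonds have come within 3 points of the class's median in eight of ten or more of the steps: so much to allow for on a next step of the class; less far the more downhill that next step is. At the more reliable ωB97M-V/def2-TZVP the median reaction energy for the Diels-Alder reaction of a 2-pyrone with an alkene would be about -21 kcal/mol in place of -13.6 kcal/mol.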